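`O=c1o[cH:6][cH:2][cH:5][c:3]1F.CS[C:7]#[C:1]C>>CS[C:7]1=[C:1](C)[C@:3]2(F)C(=O)O[C@H:6]1[CH:2]=[CH:5]2`

`O=c1o[cH:6][cH:2][cH:5][c:3]1C(F)(F)F.CS[C:7]#[C:1]C>>CS[C:7]1=[C:1](C)[C@:3]2(C(F)(F)F)C(=O)O[C@H:6]1[CH:2]=[CH:5]2`

Taken from left to right as drawn, the one reaction is a Diels-Alder reaction of a 2-pyrone with an alkyne and so is the other.

The single change: the fluoro member carries a fluorine on C3 of the pyrone, and the trifluoromethyl member carries a trifluoromethyl group on that atom. Left-hand side of the fluoro member: `O=c1occcc1F` plus the alkyne `C[C:1]#[C:7]SC`. Left-hand side of the trifluoromethyl member: `O=c1occcc1C(F)(F)F` plus that alkyne. In the alkyne, C1 bears a methyl group and C7 bears a methylthio group.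

Each right-hand side is one bridged bicyclic molecule: `CS[C:7]1=[C:1](C)[C@@:3]2(F)[CH:5]=[CH:2][C@@H:6]1OC2=O` for the fluoro member, `CS[C:7]1=[C:1](C)[C@@:3]2(C(F)(F)F)[CH:5]=[CH:2][C@@H:6]1OC2=O` for the trifluoromethyl member. C3 and C6 are its bridgeheads, and three bridges of two atoms link them: C5 and C2; C1 and C7; the carbonyl carbon and the ring oxygen.

Two bonds form, the same two in both members: C3-C1 and C6-C7. Nothing breaks as drawn. C1-C7, a triple bond on the left, is a double bond on the right. C3-C5 drops to a single bond, and so does C2-C6. C5-C2 rises to a double bond.

The changed group sits directly on C3 on both sides, so it stands on an atom whose bonds change: C3 is one end of the new bond to C1 and one end of C3-C5.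

Which member has the lower, that is the more negative, reaction energy is said only for differences above 1.0 kcal/mol; either member's reaction energy is a difference between the separate, relaxed molecules of the two sides: right-hand side less left-hand side; at neither level is a structure relaxed again: reactants and products stand as optimised at B3LYP-D3(BJ)/def2-SVP; gas phase and electronic energy are common to the four reaction energies.

The fluoro member's reaction energy at B3LYP/def2-SVP amounts to -28.4 kcal/mol, the trifluoromethyl member's to -25.2 kcal/mol; the difference comes to 3.2 kcal/mol, and the lower value belongs to the fluoro member.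

At B3LYP-D3(BJ)/def2-SVP the reaction energy of the fluoro member is -38.8 kcal/mol and that of the trifluoromethyl member -37.3 kcal/mol; the fluoro member's reaction energy is the lower of the two, by 1.5 kcal/mol.

On paper, the trifluoromethyl member's reaction forwards and the fluoro member's backwards add up to an exchange, whose energy is the trifluoromethyl member's reaction energy less the fluoro member's.

Putting B3LYP-D3(BJ)/def2-SVP in place of B3LYP/def2-SVP shifts the fluoro member's reaction energy by -10.4 kcal/mol and the trifluoromethyl member's by -12.1 kcal/mol; the difference between the two changes by 1.7 kcal/mol, from +3.2 kcal/mol to +1.5 kcal/mol.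

For this class the count runs over 533 pairs, which draw on 315 reactions: the median shift of a reaction energy is 8.9 kcal/mol in size, the median change of a difference 1.1 kcal/mol; eight in ten differences change by 2.3 kcal/mol or less; ranking is possible at B3LYP/def2-SVP for 419 pairs: at B3LYP-D3(BJ)/def2-SVP the ranking comes out the same in 364, opposite in 4, too close to call in 51; this pair was itself counted.

For one more pair from the class, the difference at B3LYP/def2-SVP serves as the estimate at B3LYP-D3(BJ)/def2-SVP, to within 2.3 kcal/mol eight times out of ten; of the 419 ranked pairs the ranking survives in 364; the 1.1 kcal/mol of a difference compares with 8.9 kcal/mol for a reaction energy on its own: at least double; agreement between the two settings is counted; the accuracy of either level is a separate matter.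

For this pair the rule is off by 1.7 kcal/mol, a miss within the 2.3 kcal/mol that covers eight pairs in ten; and the fluoro member keeps the lower reaction energy from B3LYP/def2-SVP to B3LYP-D3(BJ)/def2-SVP.

How often such an estimate holds was counted on some computed cases of the class; for further cases it may hold less often.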